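`CO[c:5]1[cH:6][cH:9]c(=O)o[cH:3]1.C[C:2]#[C:8]C>>CO[C:5]1=[CH:6][C@@H:9]2C(=O)O[C@H:3]1[C:8](C)=[C:2]2C`

`O=c1o[cH:3][c:5](C(F)(F)F)[cH:6][cH:9]1.C[C:2]#[C:8]C>>C[C:2]1=[C:8](C)[C@@H:3]2OC(=O)[C@H:9]1[CH:6]=[C:5]2C(F)(F)F`

The pair shown is made of two reactions of a single class: each time, from left to right as drawn, a Diels-Alder reaction of a 2-pyrone with an alkyne.

The methoxy member and the trifluoromethyl member share one alkyne on the left-hand side, a chain of four carbons with a methyl group at each end of the triple bond. The other left-hand molecule in each is a six-membered pyrone ring holding a ring oxygen and a carbonyl carbon. In that ring, C3 stands next to the ring oxygen and C9 next to the carbonyl carbon, with C5 and C6 between them. Each right-hand side is a single bridged molecule. It has two bonds that the left-hand side lacks: C9-C2 and C3-C8, each joining a pyrone carbon to an alkyne carbon. No link between two atoms is gone altogether, but the multiple bonds are redrawn. C2-C8 is a double bond on the right-hand side, where the left-hand side has a triple bond. C9-C6 and C5-C3 drop to single bonds, and C6-C5 rises to a double bond. The ring oxygen and the carbonyl carbon now form a bridge between C3 and C9. The one group that differs is the substituent on C5: a methoxy group in the methoxy member, a trifluoromethyl group in the trifluoromethyl member. On the left-hand side it stands on an atom of the C5-C3 double bond, on the right-hand side on an atom of the C6-C5 double bond, and on both sides next to C3, which carries the new bond C3-C8.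

The structures of reactants and products were optimised once, at B3LYP-D3(BJ)/def2-SVP, and both levels use them; only the level changes; the reaction energies stay electronic and in the gas phase; right-hand side less left-hand side, taken between the separate, relaxed molecules of the two sides: that is either member's reaction energy; reaction energies are ranked with their signs, the more negative being the lower, and not ranked at 1.0 kcal/mol or less apart.

The methoxy member's reaction energy at B3LYP-D3(BJ)/def2-SVP amounts to -40.1 kcal/mol, the trifluoromethyl member's to -36.8 kcal/mol; the methoxy member's reaction energy is the lower of the two, by 3.3 kcal/mol.

The reaction energies at ωB97M-V/def2-TZVP are -43.2 kcal/mol (the methoxy member) and -39.1 kcal/mol (the trifluoromethyl member): the methoxy member is lower in reaction energy by 4.1 kcal/mol.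

The difference, the trifluoromethyl member's reaction energy less the methoxy member's, is what a formal exchange would cost or give: the trifluoromethyl member's reaction forwards together with the methoxy member's backwards.

As the level changes, the methoxy member's reaction energy shifts by -3.1 kcal/mol, the trifluoromethyl member's by -2.3 kcal/mol; that takes the difference from +3.3 kcal/mol to +4.1 kcal/mol: a change of 0.8 kcal/mol.

From 320 reactions of this class 550 pairs were formed and counted: a reaction energy shifts by 2.0 kcal/mol in the median, a difference by 0.4 kcal/mol (sizes only); eight in ten differences change by 0.9 kcal/mol at most; ranking is possible at B3LYP-D3(BJ)/def2-SVP for 430 pairs: at ωB97M-V/def2-TZVP the ranking comes out the same in 405, opposite in none, too close to call in 25; this pair was itself counted for the class.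

If a pair is a new one of this class, the difference at B3LYP-D3(BJ)/def2-SVP is kept as the estimate at ωB97M-V/def2-TZVP, with 0.9 kcal/mol either way covering eight cases out of ten; in 405 of the 430 ranked pairs the lower member stays the same; single reaction energies are shifted at least twice as much, 2.0 kcal/mol against 0.4 kcal/mol in the median; the counts compare one setting with the other and give no verdict on either level.

The rule, applied to this pair, misses by 0.8 kcal/mol, within the 0.9 kcal/mol allowed; the ranking is the same both times: the methoxy member lies lower at B3LYP-D3(BJ)/def2-SVP and at ωB97M-V/def2-TZVP.

How often such an estimate holds was counted on some computed cases of the class; for further cases it may hold less often.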